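`CCOC(=O)[C:10]1=[C:2](C(=O)OC)[C:4](=[O:3])[C:6](=[O:8])[N:7]1C`

Which groups sit on or next to the reacting atoms of the molecule on the left? An ethyl ester group stands on C10, a methyl ester group on C2 and a methyl group on N7, while C4 and C6 each carry a carbonyl oxygen, O3 and O8. The reaction as drawn is `CCOC(=O)[C:10]1=[C:2](C(=O)OC)[C:4](=[O:3])[C:6](=[O:8])[N:7]1C>>CCOC(=O)/[C:10]([C:2](C(=O)OC)=[C:4]=[O:3])=[N:7]\C.[C-:6]#[O+:8]`.

The step drawn here, read from left to right, is a loss of carbon monoxide from a pyrrole-2,3-dione to an imidoylketene.

How are these atoms linked in the reactant? In `CCOC(=O)[C:10]1=[C:2](C(=O)OC)[C:4](=[O:3])[C:6](=[O:8])[N:7]1C` a single five-membered ring of four carbons and one nitrogen runs C10, C2, C4, C6, N7 and back to C10. C10 and C2 share the one carbon-carbon double bond of the ring. C4 and C6 are neighbouring carbonyl carbons. C6 is also bonded to N7, so it is an amide carbonyl carbon, and C4 is a ketone carbon between C2 and C6.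

Which bonds break? Two do, N7-C6 and C6-C4. These are the two ring bonds of C6, so the ring opens and C6 departs with O8 as its one remaining partner. No bond forms between atoms that were unbonded in the reactant.

Which bonds change their drawn order? N7-C10 rises to a double bond. C4-C2 rises to a double bond. C2-C10 drops to a single bond. C6-O8 rises to a triple bond.

What is new in the products? The open chain `CCOC(=O)/[C:10](=[N:7]\C)[C:2](=[C:4]=[O:3])C(=O)OC` holds a ketene unit, with C4 doubly bonded to both C2 and O3, and a carbon-nitrogen double bond at C10. The second product, `[C-:6]#[O+:8]`, bears a formal negative charge on C6 and a formal positive charge on O8.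

On geometries from B3LYP-D3(BJ)/def2-SVP throughout: electronic energies in the gas phase, with barriers from the reactant at its lowest located minimum.

This step's barrier is 42.8 kcal/mol at B3LYP-D3(BJ)/def2-SVP and 37.7 kcal/mol at B3LYP-D3(BJ)/def2-TZVP: it moves by -5.1 kcal/mol.

Eight of ten of the 125 steps of its class computed alike show a move between -5.6 kcal/mol and -4.6 kcal/mol, with a median of -5.1 kcal/mol: this step lies inside that span.

In eight of ten or more of these steps the class's median, added to the barrier at B3LYP-D3(BJ)/def2-SVP, gave the barrier at B3LYP-D3(BJ)/def2-TZVP to within 0.5 kcal/mol: on a next step of the class computed alike allow for that much.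

For this step too the sum came within the allowance: 37.7 kcal/mol, 0.0 kcal/mol from its barrier at B3LYP-D3(BJ)/def2-TZVP; with nothing added the two barriers lie 5.1 kcal/mol apart; this step is one of the 125 steps counted.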